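Note to self: work this one from the drawing, nothing else. The reaction as drawn: `NC([NH:5][CH2:6][C@@H]1CCCc2cc(S(c3cc(ccc3)F)(=O)=O)cc(c12)F)=O.O=C1[N:9]([O:2])C(c2ccccc12)=O>>c1(cc(ccc1)S(=O)(=O)c1cc(c2[C@@H](CCCc2c1)[CH:6][NH:5]C(=O)N)F)F.c1ccc2c(c1)C([N:9](C2=O)[OH:2])=O`. In the substrate, C6 is a methylene carbon, and H6 is one of its two hydrogens. One neighbour of C6 is N5, the nitrogen of a urea group, and N5 carries a hydrogen of its own. The other neighbour of C6 is a saturated ring carbon, a stereocentre. That ring is fused to a benzene ring, which bears a fluorine and a fluorophenyl sulfonyl group. On the other partner, the phthalimide oxyl, O2 is the oxygen with the unpaired electron. It sits on N9, and N9 stands between the two carbonyl groups of the ring.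

Read left to right, the step is a hydrogen atom transfer to the phthalimide N-oxyl radical.

The drawn changes are short to state: C6-H6 breaks and H6-O2 forms. In the product, C6 keeps one hydrogen and is a carbon radical with N5 beside it, and O2 carries the former H6 as a hydroxyl group on N9. Open questions for the transition state: how long are C6-H6 and H6-O2 there? What happens to the neighbouring bonds N5-C6 and N9-O2, which are drawn single on both sides? How large is the barrier, and where does the step finish?

Take the transferred hydrogen first. For the carbon-hydrogen bond at stake, the calculation shows C6-H6 at 1.09 Å at the reactant end of the path. H6 stands between C6 and O2 in the saddle structure, with an H6-O2 length of 1.30 Å and C6-H6 at 1.27 Å in the transition structure. The new oxygen-hydrogen bond shows an H6-O2 length of 0.98 Å at the end of the path.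

Now the neighbours. On the urea side there is an N5-C6 distance of 1.46 Å at the reactant end, an N5-C6 distance of 1.40 Å at the saddle point and an N5-C6 distance of 1.38 Å in the path's last minimum. On the oxyl side there is an N9-O2 distance of 1.25 Å at the start of the path, an N9-O2 distance of 1.32 Å at the saddle and an N9-O2 distance of 1.36 Å at the path's product end.

On to the energies. For these notes, numbers mean gas-phase free energy (low modes treated after Grimme, 1 atm and 298 K), measured from the complex of the two partners. Both energies and geometries rest on OrbMol v2, a neural network potential. The potential stands in for ωB97M-V/def2-TZVPD. The electronic energies were corrected by a small network trained on similar steps at the potential's target DFT level.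

How high is the climb? This step has a 17.7 kcal/mol barrier. And the balance of the step? It comes out as a 7.1 kcal/mol reaction energy between the path's two minima, where the products stay together as one complex. The start is one located arrangement of the partners, in one conformer, which need not be the lowest. Thermal terms come from the uncorrected potential.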